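Two molecules react and one ring comes out: `Clc1cccc([N:6]=[N+:9]=[N-:3])c1.C[C:5]#[C:1]C(F)F>>C[c:5]1[n:6](-c2cccc(Cl)c2)[n:9][n:3][c:1]1C(F)F`. In the azide the three nitrogens form a chain. N6 carries a phenyl ring with a chlorine meta to the nitrogen, N9 is the central atom with a formal positive charge, and N3 is the terminal atom with a formal negative charge. In the alkyne a triple bond joins C5 and C1; C5 carries a methyl group and C1 carries a difluoromethyl group. Two bonds form, N6-C5 and N3-C1, and the new ring holds the five atoms C5, N6, N9, N3 and C1.

The step drawn here, read from left to right, is a 1,3-dipolar cycloaddition of an azide to an alkyne.

How high is the saddle point between the complex and this ring, and how many different numbers can the word barrier stand for? A figure needs a kind of energy, a zero, a level and a medium. Energies are given in electronic energy at ωB97M-V/def2-TZVP//B3LYP-D3(BJ)/def2-SVP in the gas phase and a barrier is counted from the complex of the two partners, unless something else is named. On that footing the saddle point has a 24.7 kcal/mol barrier in electronic energy above the complex of the two partners at ωB97M-V/def2-TZVP//B3LYP-D3(BJ)/def2-SVP in the gas phase.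

What becomes of this figure when the vibrations enter, beginning with the zero-point energy? The calculation gives a 24.5 kcal/mol barrier in electronic energy with zero-point energy above the complex of the two partners at ωB97M-V/def2-TZVP//B3LYP-D3(BJ)/def2-SVP in the gas phase. At B3LYP-D3(BJ)/def2-SVP in the gas phase, electronic energy with zero-point energy in place of electronic energy moves the barrier, counted from the complex of the two partners, by 0.2 kcal/mol: the two values count as about the same.

The next quantity is the heat taken up at constant pressure on passing from the starting minimum to the saddle point. For this step the value is a 23.7 kcal/mol barrier in enthalpy above the complex of the two partners at ωB97M-V/def2-TZVP//B3LYP-D3(BJ)/def2-SVP in the gas phase.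

And the free energy? Next comes a 25.9 kcal/mol barrier in free energy (harmonic, 1 atm) above the complex of the two partners at ωB97M-V/def2-TZVP//B3LYP-D3(BJ)/def2-SVP in the gas phase. At B3LYP-D3(BJ)/def2-SVP in the gas phase, free energy (harmonic, 1 atm) in place of electronic energy raises the barrier, counted from the complex of the two partners, by 1.2 kcal/mol.

Does the handling of the low modes change that? The treatment after Grimme yields a 25.5 kcal/mol barrier in free energy (low modes after Grimme, 1 atm) above the complex of the two partners at ωB97M-V/def2-TZVP//B3LYP-D3(BJ)/def2-SVP in the gas phase. At B3LYP-D3(BJ)/def2-SVP in the gas phase, free energy (low modes after Grimme, 1 atm) in place of electronic energy moves the barrier, counted from the complex of the two partners, by 0.8 kcal/mol: the two values count as about the same.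

Does the standard state change it? The other standard state brings a 25.9 kcal/mol barrier in free energy (harmonic, 1 M) above the complex of the two partners at ωB97M-V/def2-TZVP//B3LYP-D3(BJ)/def2-SVP in the gas phase. With the low modes after Grimme, the step has a 25.5 kcal/mol barrier in free energy (low modes after Grimme, 1 M) above the complex of the two partners at ωB97M-V/def2-TZVP//B3LYP-D3(BJ)/def2-SVP in the gas phase.

What do other levels make of the same structures? One set of structures, the saddle point and the minima on both sides as optimised at B3LYP-D3(BJ)/def2-SVP, gives a barrier in electronic energy above the complex of the two partners in the gas phase of 21.5 kcal/mol at B3LYP-D3(BJ)/def2-SVP, 18.9 kcal/mol at B3LYP/6-31G(d), 24.7 kcal/mol at ωB97X-D/def2-SVP, 26.2 kcal/mol at ωB97X-D/def2-TZVP and 24.7 kcal/mol at ωB97M-V/def2-TZVP.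

How does each one stand against the level of the geometry itself? For the first of them, from B3LYP-D3(BJ)/def2-SVP to B3LYP/6-31G(d)//B3LYP-D3(BJ)/def2-SVP the barrier, counted from the complex of the two partners, falls by 2.6 kcal/mol; both barriers are in electronic energy in the gas phase. For the second, from B3LYP-D3(BJ)/def2-SVP to ωB97X-D/def2-SVP//B3LYP-D3(BJ)/def2-SVP the barrier, counted from the complex of the two partners, rises by 3.2 kcal/mol; both barriers are in electronic energy in the gas phase. For the third, from B3LYP-D3(BJ)/def2-SVP to ωB97X-D/def2-TZVP//B3LYP-D3(BJ)/def2-SVP the barrier, counted from the complex of the two partners, rises by 4.7 kcal/mol; both barriers are in electronic energy in the gas phase.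

The last question on the barrier concerns the medium: what does a continuum around the molecules do to it? Going from the gas phase to a conductor-like polarizable continuum model of acetonitrile at B3LYP-D3(BJ)/def2-SVP, in electronic energy, moves the barrier, counted from the complex of the two partners, by 0.3 kcal/mol: the two values count as about the same. With the second model of that solvent, going from the gas phase to the SMD (solvation model based on density) continuum model of acetonitrile at B3LYP-D3(BJ)/def2-SVP, in electronic energy, moves the barrier, counted from the complex of the two partners, by 0.3 kcal/mol: the two values count as about the same. Turning to the other solvent, going from the gas phase to a conductor-like polarizable continuum model of toluene at B3LYP-D3(BJ)/def2-SVP, in electronic energy, moves the barrier, counted from the complex of the two partners, by 0.2 kcal/mol: the two values count as about the same. With its second model, going from the gas phase to the SMD (solvation model based on density) continuum model of toluene at B3LYP-D3(BJ)/def2-SVP, in electronic energy, moves the barrier, counted from the complex of the two partners, by 0.7 kcal/mol: the two values count as about the same.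

Where does the step lead, once both new bonds stand in the ring?

The path ends with a reaction energy that comes to -64.6 kcal/mol in electronic energy between the minima at the two ends of the path at B3LYP-D3(BJ)/def2-SVP in the gas phase.

The step closes with a reaction energy that comes to -68.1 kcal/mol in electronic energy between the minima at the two ends of the path at ωB97M-V/def2-TZVP//B3LYP-D3(BJ)/def2-SVP in the gas phase.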